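Which bonds have to be made and which broken, by their atom labels, in `CO[C:3](=[CH2:5])[N-:8][N+:2]#[C:4]c1ccccc1>>CO[C:3]1=[N:8][N:2]=[C:4](c2ccccc2)[CH2:5]1`?

The step drawn here, read from left to right, is a 1,5-electrocyclisation of an N-vinyl nitrile imine.

What is the molecule on the left? It is an open chain that carries formal charges: N8 bears the negative one and N2 the positive one. N2 is triple-bonded to C4, and C3 is double-bonded to C5, a methylene end.

What is the molecule on the right? It is a neutral five-membered ring of three carbons and two nitrogens.

Which bond is new? C4-C5 forms, the one new bond, and it joins the carbon of the triple bond to the methylene end. No bond between two atoms is lost outright.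

Which bonds change their drawn order? C3-C5 drops to a single bond. N8-C3 rises to a double bond. C4-N2, triple on the left, is double on the right. The formal charges on N8 and N2 are gone on the right.

What sits at the reacting atoms? C4 carries a phenyl group, C3 a methoxy group, and C5 two hydrogens.

The geometries come from B3LYP-D3(BJ)/def2-SVP and stay the same at both levels; all energies are electronic energies in the gas phase; each reaction energy is taken between the reactant and the product, each at its lowest located minimum. For this step the calculation gives a reaction energy of -50.5 kcal/mol at M06-2X/def2-TZVP and of -56.6 kcal/mol at ωB97M-V/def2-TZVP: the reaction energy shifts by -6.1 kcal/mol. For this class (133 counted steps), the shift has a median of -5.8 kcal/mol, eight of ten from -6.5 kcal/mol to -5.1 kcal/mol; this step, one of those counted, lies inside that span. With a further step of this class in hand, take 5.8 kcal/mol off its reaction energy at M06-2X/def2-TZVP to estimate the one at ωB97M-V/def2-TZVP; 0.7 kcal/mol is the margin, that span's farthest reach from its median; the margin tells how well the one level can stand in for the other in this class, not how accurate either is. This step by the rule: -50.5 kcal/mol less 5.8 kcal/mol comes to -56.3 kcal/mol, against -56.6 kcal/mol at ωB97M-V/def2-TZVP, 0.3 kcal/mol away, inside the margin.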